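At the reactant end of the path, before any bond has started to change, the one molecule present is `O=c1oc(-c2cccc(-c3cccc([N+](=O)[O-])c3)c2)ns1`. The whole step as drawn, with labels on the reacting atoms, is `O=[N+]([O-])c1cccc(-c2cccc(-[c:2]3[o:7][c:1](=O)[s:5][n:8]3)c2)c1>>O=[C:1]=[O:7].O=[N+]([O-])c1cccc(-c2cccc([C:2]#[N+:8][S-:5])c2)c1`. As drawn, from left to right, this step is a loss of carbon dioxide from a 1,3,4-oxathiazol-2-one to a nitrile sulfide.

What does the heterocycle consist of? It is a five-membered ring. Going round it, C2 is bonded to O7, O7 to C1, C1 to S5, S5 to N8, and N8 back to C2. The ring therefore holds three different heteroatoms, and its two carbon atoms are separated on one side by O7 alone and on the other by the sulfur and nitrogen pair. C1 also carries a carbonyl oxygen outside the ring, and that oxygen stays on C1 throughout the step.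

What does the molecule bear at the reacting atoms? C2 carries a phenyl ring. That phenyl ring carries a second phenyl ring, meta to the heterocycle, and the outer ring has a nitro group meta to the link between the two rings. O7, S5 and N8 carry no substituent, and C1 bears the carbonyl oxygen alone. The reacting atoms of the ring are thus all of its atoms, and the one carbon substituent among them stands on C2.

Which bonds break? Two do, C2-O7 and S5-C1, and both are bonds of the ring. Nothing new is drawn between atoms that were apart in the reactant. With these two bonds gone, the ring comes apart into two molecules.

What becomes of the atoms that remain bonded? C1 keeps O7 and its carbonyl oxygen, and C1-O7 rises to a double bond, giving carbon dioxide, `O=C=O`. C2 keeps N8 and its aryl substituent, and C2-N8 is drawn as a triple bond in the second product, `O=[N+]([O-])c1cccc(-c2cccc([C:2]#[N+:8][S-:5])c2)c1`. S5 stays attached to N8 as the terminal atom of a linear chain of drawn bonds, with a formal negative charge on S5 and a formal positive charge on N8. The nitro group and both phenyl rings appear in this product as they were drawn in the reactant.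

A bond's progress is the share made of its change in Wiberg bond order from end to end of the path; the energies, electronic, in the gas phase, at B3LYP-D3(BJ)/def2-SVP, count from the minimum at the reactant end of the path. The barrier comes to 34.0 kcal/mol, the reaction energy to +8.5 kcal/mol. At the saddle point C2-O7 measures 2.05 Å (bond order 0.27) and S5-C1 measures 2.19 Å (bond order 0.53).

62%: so far, on the mean, the two breaking bonds have come at the saddle point; over 44 steps of the class, computed alike, the median is 62%, and the middle eight tenths run from 61% to 63%: this step lies at that median. Cut in two at their median reaction energy, +8.6 kcal/mol, these steps stand so: the less uphill half has its saddle points at a median of 62%, the other half at 62%: within a point of each other: in this class the two halves do not part; this step is of the less uphill half. Three classes computed alike, in the order of their median reaction energies, each with that median and with the median of how far the bonds have come at its saddle points: 258 steps of the kind a 1,3-dipolar cycloaddition of an azomethine ylide to an alkene: -43.0 kcal/mol, 27%; 142 steps of the kind a loss of carbon dioxide from a beta-lactone ([2+2] cycloreversion to an alkene): -14.7 kcal/mol, 59%; this step's own class, 44 steps: +8.6 kcal/mol, 62%. Over the steps of this step's class the bond in C2-O7's place is the further along at the saddle point in 100 of every 100, the one in S5-C1's place in 0; in 0 the two are level or no call can be made; in this step C2-O7 is the further along. Eight of ten or more of the steps of this step's class keep within one point of its median; allow for as much on a next step of the class. With the geometries unchanged, a better level, ωB97M-V/def2-TZVP, gives this step a barrier of 41.5 kcal/mol and a reaction energy of +17.6 kcal/mol. At ωB97M-V/def2-TZVP the median reaction energy for this step's class would be about +18 kcal/mol in place of +8.6 kcal/mol. At ωB97M-V/def2-TZVP the median reaction energy for the 1,3-dipolar cycloaddition of an azomethine ylide to an alkene would be about -52 kcal/mol in place of -43.0 kcal/mol.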